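The methyl member: `C/[CH:5]=[N+:6](/C)[O-:8].C[C:1]([N+](=O)[O-])=[CH2:2]>>C[C@@H:5]1[N:6](C)[O:8][C@:1](C)([N+](=O)[O-])[CH2:2]1`. The acetyl member: `CC(=O)/[CH:5]=[N+:6](/C)[O-:8].C[C:1]([N+](=O)[O-])=[CH2:2]>>CC(=O)[C@H:5]1[N:6](C)[O:8][C@@:1](C)([N+](=O)[O-])[CH2:2]1`. Each of the two reactions drawn here, read from left to right, is a 1,3-dipolar cycloaddition of a nitrone to an alkene.

One change separates the two drawings: the group on C5 of the nitrone is a methyl group in the methyl member and an acetyl group in the acetyl member. C5 gains a bond in the reaction, so the changed group sits right on a reacting atom. The rest of the drawing is identical in both members. In the nitrone, C5 carries one hydrogen and is double-bonded to N6. N6 carries a methyl group and a formal positive charge, and O8 is single-bonded to N6 with a formal negative charge. The alkene partner has a methylene end, C2, double-bonded to C1, and C1 carries a methyl group and a nitro group. Two bonds form: C5-C2 and O8-C1. C5-N6 drops to a single bond, and so does C2-C1. Nothing in the drawing breaks. Each product is a saturated ring of five atoms, an isoxazolidine, running N6, O8, C1, C2, C5 and back to N6. N6 keeps its methyl group and has no formal charge, C1 holds the methyl and nitro groups, and C5 holds the changed group.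

The kind of energy and the medium stay the same throughout: electronic energy, in the gas phase; a barrier means, for both members, the height above the separated molecules; both levels use one set of geometries, optimised at B3LYP-D3(BJ)/def2-SVP; two barriers that lie 1.0 kcal/mol or less apart count as too close to call. Each member's transition state is the exo one; the endo paths are not compared here. At B3LYP-D3(BJ)/def2-SVP the barrier is 4.2 kcal/mol for the methyl member and 5.3 kcal/mol for the acetyl member: the methyl member has the lower barrier, by 1.1 kcal/mol. The methyl member's barrier stands at 11.7 kcal/mol and the acetyl member's at 10.7 kcal/mol at ωB97M-V/def2-TZVP; at 1.0 kcal/mol apart the two are too close to call. From B3LYP-D3(BJ)/def2-SVP to ωB97M-V/def2-TZVP the methyl member's barrier moves by +7.5 kcal/mol and the acetyl member's by +5.4 kcal/mol; with its sign, as the acetyl member's barrier less the methyl member's, the gap reads +1.1 kcal/mol and then -1.0 kcal/mol: a move of 2.1 kcal/mol. Taking the counted pairs of the class together, 153 pairs of 197 reactions, the same change of level moves a barrier by 5.3 kcal/mol in the median and a pair's gap by 0.6 kcal/mol, sizes without sign; eight of ten gaps move by 1.2 kcal/mol or less; among the 94 pairs with a called gap at B3LYP-D3(BJ)/def2-SVP the order is the same at ωB97M-V/def2-TZVP for 70, the other way round for none and too close to call for 24; this pair is one of those counted. Should a further pair of this class come up, the gap at ωB97M-V/def2-TZVP is estimated as the gap at B3LYP-D3(BJ)/def2-SVP, plus or minus 1.2 kcal/mol in eight cases of ten; a barrier by itself moves by 5.3 kcal/mol in the median, at least twice as far as a gap (0.6 kcal/mol); none of these numbers says how accurate either level is. The gap of this pair moves by 2.1 kcal/mol, which lies beyond the 1.2 kcal/mol that covers eight cases of ten; the order of the two is called at B3LYP-D3(BJ)/def2-SVP and too close to call at ωB97M-V/def2-TZVP.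

How often such an estimate holds was counted on some computed cases of the class; for further cases it may hold less often.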